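`N/[CH:8]=[CH:4]\[NH:6][OH:3]`

A ring of five reacting atoms at the saddle point, C8, C4, N6, O3 and H3, carries the bond changes of the step `N/[CH:8]=[CH:4]\[NH:6][OH:3]>>N[CH2:8]/[CH:4]=[NH+:6]\[O-:3]`. Read from the drawn structures, the reactant has an amino group on C8, a double bond between C8 and C4, and on C4 the nitrogen N6, which holds one hydrogen and the hydroxyl oxygen O3. It bears no formal charges. The hydrogen H3 passes from oxygen to carbon: C8-H3 forms and O3-H3 breaks. C4-C8 drops to a single bond, and N6-C4 rises to a double bond. The product as drawn has a methylene carbon C8 next to the amino group, a positive formal charge on N6 and a negative formal charge on O3.

The saddle point and the minima on both sides were optimised at B3LYP-D3(BJ)/def2-SVP. Three levels enter here, the geometry's own and two single points on those geometries. How high does the saddle point stand above the reactant end of the path at each of them? Which sign does the reaction energy carry at each? How far does each barrier differ from that of the geometry's own level?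

The level is B3LYP-D3(BJ)/def2-SVP in the gas phase and the energies are given in electronic energy, unless something else is named; a barrier is counted from the minimum at the reactant end of the path. For the passage of H3 to C8, the calculation finds a barrier in electronic energy above the minimum at the reactant end of the path at B3LYP-D3(BJ)/def2-SVP in the gas phase that comes to 36.9 kcal/mol. A single point on those structures yields a barrier in electronic energy above the minimum at the reactant end of the path at B3LYP/def2-SVP//B3LYP-D3(BJ)/def2-SVP in the gas phase that comes to 37.2 kcal/mol. A further single point yields a barrier in electronic energy above the minimum at the reactant end of the path at ωB97M-V/def2-TZVP//B3LYP-D3(BJ)/def2-SVP in the gas phase that comes to 40.5 kcal/mol.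

Now the two ends of the path. The step from the amino alcohol-like reactant to the charged product carries a -1.9 kcal/mol reaction energy in electronic energy between the minima at the two ends of the path at B3LYP-D3(BJ)/def2-SVP in the gas phase. The first single point assigns it a -2.0 kcal/mol reaction energy in electronic energy between the minima at the two ends of the path at B3LYP/def2-SVP//B3LYP-D3(BJ)/def2-SVP in the gas phase. The second assigns it a 0.9 kcal/mol reaction energy in electronic energy between the minima at the two ends of the path at ωB97M-V/def2-TZVP//B3LYP-D3(BJ)/def2-SVP in the gas phase.

What remains is the distance of each single point from the barrier of the optimisation itself. Taking the single points in the order above, set against B3LYP-D3(BJ)/def2-SVP, B3LYP/def2-SVP//B3LYP-D3(BJ)/def2-SVP moves the barrier, counted from the minimum at the reactant end of the path, by 0.3 kcal/mol, which counts as about the same, both in electronic energy in the gas phase. For the remaining single point, set against B3LYP-D3(BJ)/def2-SVP, ωB97M-V/def2-TZVP//B3LYP-D3(BJ)/def2-SVP raises the barrier, counted from the minimum at the reactant end of the path, by 3.6 kcal/mol, both in electronic energy in the gas phase.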